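The forecaster thought at once of the small ring that the reacting atoms must close. Before you follow that thought, look at what is drawn. The starting ester is `C=[CH:4][C@H:3](C)[C:9](=O)[O:5]C`. C3 is the carbon next to the ester carbon C9, and it carries a methyl group and the vinyl carbon C4. O5 is the methoxy oxygen on C9. The fragments that leave are `C[CH:3]=[C:9]=O` and `C=[CH:4][O:5]C`. What has to happen to get there? C4-O5 forms, C3-C4 breaks, C9-O5 breaks, and the four atoms C3, C4, O5 and C9 make up the ring at the saddle point.

Now the reasoning from the structures alone. The forecaster reasoned that so small a cyclic arrangement would lack good orbital overlap, so the barrier should be high. It thought that an in-plane lone pair on the migrating oxygen could start bonding to C4 while the bond to C9 was still partly there, and that this would ease the climb somewhat. The forecaster argued that two sigma bonds would have to be given up against one new sigma bond and a cumulated pi bond, so the relief should stay limited. What about the geometry? The oxygen was expected to sit roughly midway between its two carbons, with both of its partial bonds long and alike. The forecaster concluded that such a balance of bonds partly made and partly broken should give a central transition state.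

Turn now to the optimised saddle point, and begin with the new bond. In the vinyl ether you find C4-O5 at 1.35 Å at the product end of the path. On the way there the calculation has C4-O5 at 1.64 Å at the transition state. The forecast of 2.05 Å for C4-O5 is 0.41 Å longer than the calculated value.

Where does the oxygen stand with respect to the carbon that it leaves? The ester starts with C9-O5 at 1.34 Å at the reactant end of the path. The saddle point shows C9-O5 at 1.59 Å at the transition state. For this distance, the forecast of 1.85 Å for C9-O5 is 0.26 Å longer than the calculated value.

The third bond of the ring is the carbon-carbon one. It begins as C3-C4 at 1.51 Å at the reactant end of the path, and at the top of the path the computed geometry has C3-C4 at 2.05 Å at the transition state.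

Lengths are one way to ask how far things have come; bond orders are another. A word on terms: by bond order is meant the Wiberg bond order in the IAO basis, by charge the IAO charge, at B3LYP-D3(BJ)/def2-SVP. The ring then holds C4-O5 with a bond order of 0.61 at the transition state, C3-C4 with a bond order of 0.44 and C9-O5 with a bond order of 0.63. The fourth side of the ring appears as C3-C9 with a bond order of 1.23. How far is each bond on its own scale? C4-O5 stands at 57% of its change in bond order, and C3-C4 stands at 56% of its change in bond order. For the bond from oxygen to the ester carbon, C9-O5 stands at 43% of its change in bond order. Over the set, the three forming and breaking bonds have made 52% of their change in bond order on average. As to the course of the changes, along the path the bonds change in one stage. On the place of the saddle point along the path, the blind forecast that the transition state would be central holds: the transition state is central.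

That leaves the energy, and you need the convention for it: what follows is electronic energy at ωB97M-V/def2-TZVP on geometries from B3LYP-D3(BJ)/def2-SVP in the gas phase wherever nothing else is named, with each barrier counted from the minimum at the reactant end of the path. How do the two ends of the path compare? The fragmentation comes with a reaction energy of 42.8 kcal/mol in electronic energy between the minima at the two ends of the path at ωB97M-V/def2-TZVP//B3LYP-D3(BJ)/def2-SVP in the gas phase. And how high is the pass between them? The climb comes out as a 97.8 kcal/mol barrier in electronic energy above the minimum at the reactant end of the path at ωB97M-V/def2-TZVP//B3LYP-D3(BJ)/def2-SVP in the gas phase. The blind forecast of 62.0 kcal/mol for the barrier in electronic energy above the minimum at the reactant end of the path at ωB97M-V/def2-TZVP//B3LYP-D3(BJ)/def2-SVP in the gas phase lies 35.8 kcal/mol under the calculated value.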